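In `O=C1C[CH:9]([C:4]#[N:5])C1>>O=C1C[CH:9]([N+:5]#[C-:4])C1`, C9-N5 has to be made and C9-C4 has to be broken. A carbon-nitrogen bond forms and a carbon-carbon bond breaks: this step and the other members of its class, steps that start from one molecule, taken from two public data sets and computed anew, share this pattern of bonds. For the class it counts which bonds change and which of them share an atom, nothing else in the molecule; no member has more than 10 non-hydrogen atoms.

What is the starting molecule? It is a cyclobutanone, a four-membered ring of carbon atoms in which one ring carbon is a ketone carbonyl carbon. A methylene group stands on each side of that carbonyl carbon. The fourth ring atom, C9, is bonded to both methylene groups, and it bears one hydrogen and a cyano group.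

How are the reacting atoms joined at the start? They form a chain of three atoms with C4 in the middle. C9 holds C4 by a single bond, and C4 is bonded to N5 by a triple bond. N5 stands at the end of the chain, and none of the three atoms carries a formal charge.

What is new in the product? The product is an isocyanide, and its new bond, C9-N5, is a single bond. C9 now bears the nitrogen end of the group. N5, bonded to C9 and C4, bears a formal positive charge. C4, now a terminal atom bonded to N5 alone, bears a formal negative charge.

In this class one molecule passes through the saddle point; level, geometries and harmonic frequencies: B3LYP-D3(BJ)/def2-SVP, gas phase; both barriers count from the minimum at the reactant end of the path. The energy that vibrations keep at absolute zero, the zero-point energy, differs between starting point and saddle point: that difference is added to the electronic barrier. A correction of -2.0 kcal/mol leads from this step's barrier of 65.6 kcal/mol in electronic energy to 63.6 kcal/mol with zero-point energy. Counted over 250 of the class's steps, the correction has a median of -2.1 kcal/mol; the middle four fifths reach from -3.1 kcal/mol to -1.7 kcal/mol; the step told here lies inside that range. Taking 2.1 kcal/mol off the electronic barrier of each of these steps gave the one with zero-point energy to within 1.0 kcal/mol in at least four cases in five: the margin to keep. Here: 65.6 kcal/mol less 2.1 kcal/mol leaves 63.5 kcal/mol, against 63.6 kcal/mol computed: 0.1 kcal/mol apart, inside the margin.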